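Reading the groups off `COC(=O)[C@]1(SC)C[C@H:3]2[CH:7]=[N:9][C@@H:1]1[N:2]=[N:8]2>>COC(=O)[C@]1(SC)C[CH:3]=[CH:7][N:9]=[CH:1]1.[N:8]#[N:2]`: C1 carries one hydrogen and is bonded to a quaternary ring carbon that holds a methyl ester group and a methylthio group. C3 carries one hydrogen and is bonded to the ring methylene, and that methylene ties it to the quaternary carbon. Three links join C1 and C3 in the reactant: N2 and N8, doubly bonded to each other; N9 and C7, doubly bonded to each other; and the methylene with the quaternary carbon. Worth remembering: one molecule goes in, two come out. C3-N8 and N2-C1 break, and N8-N2 leaves as dinitrogen, its double bond now a triple bond. In the remaining ring, C3-C7 rises to a double bond, N9-C7 drops to a single bond and C1-N9 rises to a double bond. C3 now bears its hydrogen, the methylene and C7; C1 bears its hydrogen, the quaternary carbon and N9. A card (the numbers of one class's reactions, counted together) of this reaction's class rests on 30 reactions that we have computed ourselves; each is, as drawn, a retro-Diels-Alder loss of dinitrogen from the bridged adduct of an azine and an alkene or allene; without exception they start from the adduct of 3-methyl-1,2,4,5-tetrazine, pyridazine or a 1,2,4-triazine, and a monosubstituted alkene, an (E)-1,2-disubstituted alkene, a 1,1-disubstituted alkene or a cyclopropene; each holds 13 to 15 non-hydrogen atoms in all. Measured from the minimum at the reactant end of the path, every barrier here is an electronic energy at ωB97M-V/def2-TZVP//B3LYP-D3(BJ)/def2-SVP in the gas phase. The barriers on the card centre on a median of 10.2 kcal/mol and, for eight of ten, stay between 9.3 kcal/mol and 12.6 kcal/mol. For a member left out, the estimate by the others' median lies 1.1 kcal/mol from its calculated barrier on the mean; it comes within two kcal/mol for 83% of the members. This reaction's own estimate, made without it, is 10.2 kcal/mol. Computed for this reaction itself, the barrier is 9.3 kcal/mol. This barrier lies at the lower edge of the span in which eight of ten of the card's barriers lie, within 0.1 kcal/mol of that end. The estimate missed by 0.9 kcal/mol, too high; that is about as large as the card's mean error of 1.1 kcal/mol. The two breaking bonds go by length on the card: the shorter of each reaction with the shorter ones, the longer with the longer; at the saddle point, for the shorter breaking bond (N2-C1 here) eight of ten of the card's reactions have 1.77 Å to 1.81 Å, the card estimates 1.80 Å, and the calculation gives 1.79 Å; for the longer breaking bond (C3-N8 here) eight of ten of the card's reactions have 1.83 Å to 1.88 Å, the card estimates 1.84 Å, and the calculation gives 1.82 Å.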